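The first thought on seeing `C[CH:3]=[CH2:1].C[CH2:6][N:7](O)[CH3:4]>>C/[CH:6]=[N:7]/O.C[CH:3]([CH3:1])[CH3:4]` would be of a concerted group transfer across a cyclic array of six atoms. Partner A is `C[CH2:6][N:7]([CH3:4])O`, which bears C4, C6, N7 and H6, and partner B is `[CH2:1]=[CH:3]C`, which bears C1 and C3. In partner A, N7 carries a hydroxyl group, the methyl carbon C4 and the carbon C6, and C6 bears H6. In partner B, C3 carries a methyl group and is double-bonded to the terminal carbon C1. The drawing shows that C1-H6 and C3-C4 form, and that H6-C6 and C4-N7 break. C6-N7 gains double-bond character and C3-C1 drops to a single bond.

The methyl group C4 would migrate from N7 to C3. H6 would pass from C6 to C1. The forecaster judged that moving a saturated carbon would cost far more than moving a hydrogen. The methyl group should have to bridge the nitrogen it leaves and the carbon it joins, and its orbitals should overlap poorly with both. The forecaster assumed that the alkene would offer no activation and that the nitrogen would give no strong push. The forecaster inferred the height of the barrier from that cost. The forecaster pictured the methyl group between N7 and C3 with both partial bonds stretched. The transfer of H6 should be close to balanced between C6 and C1. The forecaster reasoned that the overall change should release energy because a strong carbon-nitrogen double bond and an alkane would replace a weak nitrogen-carbon single bond and an alkene. The methyl shift should still be demanding, and the forecaster concluded that the transition state would be central.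

What does the saddle point look like? The calculation locates one with a single imaginary frequency of 881i cm-1, and the path has a single stage. Two of the four forming and breaking bonds concern H6: C1-H6 makes up 52% of the stretching of the four forming and breaking bonds in the imaginary mode, and H6-C6 makes up 37% of the stretching of the four forming and breaking bonds in the imaginary mode. For the bonds to the methyl carbon C4, C3-C4 makes up 8% of the stretching of the four forming and breaking bonds in the imaginary mode, and C4-N7 makes up 3% of the stretching of the four forming and breaking bonds in the imaginary mode.

Of the new bond to the alkene carbon, the structures show C3-C4 measuring 1.53 Å at the product end of the path and C3-C4 measuring 2.37 Å at the transition state. The forecast of 2.20 Å for C3-C4 was 0.17 Å too short. The bond that C4 leaves runs from C4-N7 measuring 1.45 Å at the reactant end of the path to C4-N7 measuring 2.25 Å at the transition state. The bond that H6 leaves runs from H6-C6 measuring 1.11 Å at the reactant end of the path to H6-C6 measuring 1.23 Å at the transition state. The forecast of 1.35 Å for H6-C6 was 0.12 Å too long. On the receiving carbon, the optimised structures have C1-H6 measuring 1.50 Å and C1-H6 measuring 1.10 Å at the product end of the path.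

The energies come next. Barriers are counted from the separated molecules; unless something else is named they are given in electronic energy, in the gas phase, at ωB97M-V/def2-TZVP//B3LYP-D3(BJ)/def2-SVP. Between the two sides of the reaction lies a reaction energy of -19.8 kcal/mol in electronic energy between the separate, relaxed molecules of the two sides at ωB97M-V/def2-TZVP//B3LYP-D3(BJ)/def2-SVP in the gas phase. On the orbital side, the gap from the HOMO of partner B to the LUMO of partner A at B3LYP-D3(BJ)/def2-SVP, 8.5 eV, is larger than the gap from the HOMO of partner A to the LUMO of partner B at B3LYP-D3(BJ)/def2-SVP, 6.5 eV. The climb can be divided between the partners and their contact: the 88.0 kcal/mol of electronic energy to distort partner A, the 10.7 kcal/mol of electronic energy to distort partner B and the electronic interaction energy of -14.0 kcal/mol between them add up to the barrier of 84.7 kcal/mol in electronic energy above the separated molecules at B3LYP-D3(BJ)/def2-SVP in the gas phase. For the height of the saddle point itself, the computed result is a barrier of 98.0 kcal/mol in electronic energy above the separated molecules at ωB97M-V/def2-TZVP//B3LYP-D3(BJ)/def2-SVP in the gas phase. The blind forecast of 58.0 kcal/mol for the barrier in electronic energy above the separated molecules at ωB97M-V/def2-TZVP//B3LYP-D3(BJ)/def2-SVP in the gas phase was 40.0 kcal/mol too low.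

How far has each bond come at the saddle point? By bond order is meant the Wiberg bond order in the IAO basis, by charge the IAO charge, at B3LYP-D3(BJ)/def2-SVP. The bond order of C1-H6 at the transition state, 0.31, is smaller than that of C3-C4, 0.40, and the bond order of C4-N7 at the transition state, 0.45, is smaller than that of H6-C6, 0.60. H6 thus stays closer to C6 than the forecast of a nearly balanced transfer suggested. Between C6 and N7 and between C3 and C1, the structure has a C6-N7 bond order of 1.26 at the transition state and a C3-C1 bond order of 1.48. On the methyl carbon C4 stand a charge of -0.27 e on C4 at the reactant end of the path and a charge of -0.42 e on C4 at the transition state. On H6 stand a charge of 0.10 e on H6 at the reactant end of the path and a charge of 0.15 e on H6 at the transition state. The partners carry a net charge of 0.01 e on partner A at the transition state and a net charge of -0.01 e on partner B at the transition state. For the bonds to H6, C1-H6 has made 32% of its change in bond order at the transition state, and H6-C6 has made 36% of its change in bond order. For the bonds to C4, C3-C4 has made 40% of its change in bond order, and C4-N7 has made 56% of its change in bond order. Of the two breaking bonds, C4-N7 is further along than H6-C6 at the transition state. Over the ring, the four forming and breaking bonds have made 41% of their change in bond order on average at the transition state. The blind forecast that the transition state would be central holds: the saddle point is central.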